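`[H]/[N:9]=[C:3](\CO)[CH:7](C)[NH2:5]`

What happens to this double hydrogen shift when the hydroxymethyl group on C3 is replaced by a hydroxy(methyl)amino group?

Let us begin with the drawings, `[H]/[N:9]=[C:3](\CO)[CH:7](C)[NH2:5]` and `[H]/[N:9]=[C:3](/[CH:7](C)[NH2:5])N(C)O`. In each, C3 carries a double bond to N9, and next to it stands C7, which bears a methyl group, the hydrogen H7 and the amino nitrogen N5. In the step, C3-H7 forms and C7-H7 breaks, while N9-H5 forms and N5-H5 breaks; the reacting atoms form a ring of six atoms at the transition state. The one change is the group on C3, so it sits directly on an atom that gains a bond.

The forecaster reasoned that the barrier would depend on how good an acceptor C3 is for the incoming hydrogen. It reasoned that the hydroxymethyl group would do little to C3 electronically. The forecaster argued that the nitrogen of the other group would donate its lone pair into the carbon-nitrogen double bond, and that this donation would lower the reactant's energy and make C3 a poorer acceptor. It expected that donation to be lost as C3 turns into a saturated centre. The forecaster concluded that the hydroxymethyl member would have the lower barrier, and it guessed a size for the gap.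

Throughout, energies are given in electronic energy at ωB97M-V/def2-TZVP//B3LYP-D3(BJ)/def2-SVP in the gas phase, unless something else is named, and a barrier is counted from the minimum at the reactant end of the path. The blind forecast that the hydroxymethyl member would have the lower barrier holds: the barrier in electronic energy above the minimum at the reactant end of the path at ωB97M-V/def2-TZVP//B3LYP-D3(BJ)/def2-SVP in the gas phase for the hydroxy(methyl)amino member, 50.9 kcal/mol, is higher than that for the hydroxymethyl member, 45.5 kcal/mol. Set side by side, the barrier in electronic energy above the minimum at the reactant end of the path at ωB97M-V/def2-TZVP//B3LYP-D3(BJ)/def2-SVP in the gas phase of the hydroxy(methyl)amino member lies 5.4 kcal/mol above that of the hydroxymethyl member. On the size of that gap, the blind forecast of 4.0 kcal/mol for the gap by which the hydroxymethyl member would lie below the other, both barriers taken in electronic energy above the minimum at the reactant end of the path at ωB97M-V/def2-TZVP//B3LYP-D3(BJ)/def2-SVP in the gas phase, came out 1.4 kcal/mol too small, which counts as a hit.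

Now look inside each transition state. Here bond orders are Wiberg bond orders in the IAO basis and charges are IAO charges, at B3LYP-D3(BJ)/def2-SVP. The transition state is early in both members.

The group stands on C3. The next bond to ask about is C3-H7. At the transition state of the hydroxymethyl member, N9-H5 is less advanced than C3-H7, and C3-H7 is further along than N5-H5 at the transition state of the hydroxymethyl member. Turning to the other member, at the transition state of the hydroxy(methyl)amino member, C3-H7 is further along than N9-H5, and at the transition state of the hydroxy(methyl)amino member, C3-H7 is further along than N5-H5.

The hydrogen H7 leaves through C7-H7, the next bond to examine. At the transition state of the hydroxymethyl member, N9-H5 is less advanced than C7-H7, and at the transition state of the hydroxymethyl member, N5-H5 is less advanced than C7-H7. For the other group, C7-H7 is further along than N9-H5 at the transition state of the hydroxy(methyl)amino member, and at the transition state of the hydroxy(methyl)amino member, C7-H7 is further along than N5-H5.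

That leaves the two bonds to H5. N5-H5 and N9-H5 are about equally far along at the transition state of the hydroxymethyl member, and at the transition state of the hydroxy(methyl)amino member, N5-H5 and N9-H5 are about equally far along.

Across the remaining quantities, the two members are about the same in the mean share of their change in bond order that the four forming and breaking bonds have made, the charge on H7, the charge on C7, the charge on N5, the charge on H5, the charge on N9 and the synchronicity, all at the transition state. At the atom carrying the group, the charge on C3 at the transition state of the hydroxymethyl member, 0.07 e, is more negative than that at the transition state of the hydroxy(methyl)amino member, 0.15 e. At the far end of the path, the reaction energy in electronic energy between the minima at the two ends of the path at ωB97M-V/def2-TZVP//B3LYP-D3(BJ)/def2-SVP in the gas phase for the hydroxy(methyl)amino member, -3.7 kcal/mol, is higher than that for the hydroxymethyl member, -8.3 kcal/mol. The calculation also gives a barrier of 42.7 kcal/mol in electronic energy above the minimum at the reactant end of the path at B3LYP-D3(BJ)/def2-SVP in the gas phase for the hydroxymethyl member, beside a barrier of 50.1 kcal/mol in electronic energy above the minimum at the reactant end of the path at B3LYP-D3(BJ)/def2-SVP in the gas phase for the hydroxy(methyl)amino member.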